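Notes on this one, drawn as `C[C:6](=[CH2:4])[C:7](F)=[CH2:3].COC(=O)OC[CH:1]=[O:9]>>COC(=O)OC[C@H:1]1[CH2:4][C:6](C)=[C:7](F)[CH2:3][O:9]1`.

Two bonds form: C4-C1 forms and C3-O9 forms, and these tie the two molecules to each other. Nothing breaks outright. C1-O9 drops to a single bond, C4-C6 drops to a single bond, C7-C3 drops to a single bond, and C6-C7 rises to a double bond. C1 is the aldehyde carbon, and it carries a methylene that leads on to the carbonate group. C6 bears the methyl group and C7 bears the fluorine. The product ring runs through C1, C4, C6, C7, C3 and O9, six atoms in all. The step drawn here, read from left to right, is a hetero-Diels-Alder reaction of a diene with a heterodienophile. At the transition state the reacting atoms form a ring of six atoms, and the shape is exo.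

What I want to pin down here: how high is the barrier, and which barrier do I mean? How far does the number move when the kind of energy changes? How far does it move when the level changes on the same geometries?

Before any number, the convention: the setting, unless another is named: electronic energy, ωB97M-V/def2-TZVP//B3LYP-D3(BJ)/def2-SVP, the gas phase, with a barrier measured from the separated molecules. The calculation finds a 26.7 kcal/mol barrier in electronic energy above the separated molecules at ωB97M-V/def2-TZVP//B3LYP-D3(BJ)/def2-SVP in the gas phase.

Now the kinds of energy, one at a time. Zero-point energy is the vibrational energy that a molecule keeps even at absolute zero. With that term in, the step has a 28.2 kcal/mol barrier in electronic energy with zero-point energy above the separated molecules at ωB97M-V/def2-TZVP//B3LYP-D3(BJ)/def2-SVP in the gas phase. Seen as a shift, at B3LYP-D3(BJ)/def2-SVP in the gas phase, electronic energy with zero-point energy in place of electronic energy raises the barrier, counted from the separated molecules, by 1.5 kcal/mol.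

Enthalpy comes next, with a 27.7 kcal/mol barrier in enthalpy above the separated molecules at ωB97M-V/def2-TZVP//B3LYP-D3(BJ)/def2-SVP in the gas phase. On the same footing as the previous shift, at B3LYP-D3(BJ)/def2-SVP in the gas phase, enthalpy in place of electronic energy moves the barrier, counted from the separated molecules, by 1.0 kcal/mol: the two values count as about the same.

Free energy enters with a 40.9 kcal/mol barrier in free energy (harmonic, 1 atm) above the separated molecules at ωB97M-V/def2-TZVP//B3LYP-D3(BJ)/def2-SVP in the gas phase. As a shift, at B3LYP-D3(BJ)/def2-SVP in the gas phase, free energy (harmonic, 1 atm) in place of electronic energy raises the barrier, counted from the separated molecules, by 14.2 kcal/mol.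

Treating the low modes after Grimme leaves me with a 41.9 kcal/mol barrier in free energy (low modes after Grimme, 1 atm) above the separated molecules at ωB97M-V/def2-TZVP//B3LYP-D3(BJ)/def2-SVP in the gas phase. For that variant, at B3LYP-D3(BJ)/def2-SVP in the gas phase, free energy (low modes after Grimme, 1 atm) in place of electronic energy raises the barrier, counted from the separated molecules, by 15.2 kcal/mol.

A change of standard state gives a 39.0 kcal/mol barrier in free energy (harmonic, 1 M) above the separated molecules at ωB97M-V/def2-TZVP//B3LYP-D3(BJ)/def2-SVP in the gas phase. Here, at B3LYP-D3(BJ)/def2-SVP in the gas phase, free energy (harmonic, 1 M) in place of electronic energy raises the barrier, counted from the separated molecules, by 12.3 kcal/mol.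

Combining that standard state with the Grimme treatment, the step has a 40.0 kcal/mol barrier in free energy (low modes after Grimme, 1 M) above the separated molecules at ωB97M-V/def2-TZVP//B3LYP-D3(BJ)/def2-SVP in the gas phase. For this final variant, at B3LYP-D3(BJ)/def2-SVP in the gas phase, free energy (low modes after Grimme, 1 M) in place of electronic energy raises the barrier, counted from the separated molecules, by 13.3 kcal/mol.

On to the method, with the kind of energy back at the bare electronic one. Level after level on the same structures (the saddle point and the minima on both sides, from B3LYP-D3(BJ)/def2-SVP), the barrier in electronic energy above the separated molecules in the gas phase reads 20.4 kcal/mol at B3LYP-D3(BJ)/def2-SVP, 19.3 kcal/mol at B3LYP-D3(BJ)/6-31G(d), 27.1 kcal/mol at M06-2X/def2-TZVP, 21.2 kcal/mol at PBE0-D3(BJ)/def2-TZVP and 26.7 kcal/mol at ωB97M-V/def2-TZVP.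

Each of these also goes down in my notes as a shift against the level of the geometry. For the smaller basis, from B3LYP-D3(BJ)/def2-SVP to B3LYP-D3(BJ)/6-31G(d)//B3LYP-D3(BJ)/def2-SVP the barrier, counted from the separated molecules, falls by 1.1 kcal/mol; both barriers are in electronic energy in the gas phase. For the next functional, from B3LYP-D3(BJ)/def2-SVP to M06-2X/def2-TZVP//B3LYP-D3(BJ)/def2-SVP the barrier, counted from the separated molecules, rises by 6.7 kcal/mol; both barriers are in electronic energy in the gas phase. For the one after that, from B3LYP-D3(BJ)/def2-SVP to PBE0-D3(BJ)/def2-TZVP//B3LYP-D3(BJ)/def2-SVP the barrier, counted from the separated molecules, moves by 0.8 kcal/mol: the two values count as about the same; both barriers are in electronic energy in the gas phase.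

Where does the step lead once the saddle point is passed? It leads to the closed ring of `COC(=O)OC[C@H]1CC(C)=C(F)CO1`.

The step shows a -23.4 kcal/mol reaction energy in electronic energy between the minima at the two ends of the path at B3LYP-D3(BJ)/def2-SVP in the gas phase.

It also shows a -25.6 kcal/mol reaction energy in electronic energy between the minima at the two ends of the path at ωB97M-V/def2-TZVP//B3LYP-D3(BJ)/def2-SVP in the gas phase.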